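The drawing is where I begin: `c12ccccc2[C@@]2(C(N1CC=C)=O)[C@]1(C[CH:9]=[CH2:1])N(c3c(C1=O)cccc3)C=CC2.C1CCCCC1[C:7]#[N+:8][O-:4]>>c1cccc2c1N(CC=C)C([C@]21CC=CN2c3c(cccc3)C([C@@]21C[C@@H:9]1[O:4][N:8]=[C:7]([CH2:1]1)C1CCCCC1)=O)=O`. This is a cycloaddition of a nitrile oxide to a terminal alkene. The substrate carries two allyl groups. One sits on a ring nitrogen and stays as drawn on both sides. The other sits on a quaternary ring carbon, and its double bond C9-C1 is the one that reacts, with C1 as the terminal methylene carbon. The cyclohexyl nitrile oxide brings the chain C7, N8 and O4, with the cyclohexyl ring on C7. Two bonds form, C1-C7 and C9-O4. The C9-C1 double bond becomes single, and C7-N8, drawn triple on the left, is drawn double on the right. The product has a new five-membered ring that holds one oxygen and one nitrogen.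

The forecaster saw the drawings, the bonds that change, the method and the questions, and no number. The forecaster reasoned that the methylene spacer insulated the alkene from the neighbouring ketone and the aryl rings, so electronic activation should be slight. It reasoned that the same spacer held the ring core away from the reacting carbons, so that core should add only a modest cost. The forecaster thought the main cost lay in bending the dipole and distorting the alkene. It reasoned that an electronic energy carried no entropy penalty, and it thought dispersion contact between the large substrate and the cyclohexyl ring should pull the estimate down. The forecaster expected C1-C7 to be the shorter of the two forming bonds because it was the stronger bond and C1 was the most accessible carbon. The forecaster expected C9-O4 to stand at a longer distance because the oxygen end approached the more substituted carbon.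

Both geometries and energies were produced by OrbMol v2 (a neural network potential). The potential aims to copy ωB97M-V/def2-TZVPD. A small network trained on like steps at the potential's target DFT level corrected both geometries and energies. Gas-phase electronic energy is meant, measured from the isolated molecules.

How high is the step? The computation finds an activation barrier of 13.3 kcal/mol. The blind forecast of 10.0 kcal/mol for the barrier came out 3.3 kcal/mol too low. The step carries an energy of reaction of -50.3 kcal/mol between the separated, relaxed molecules of the two sides. One initial conformer stands behind the barrier.

The product side has a C1-C7 length of 1.51 Å at the product end of the path and C9-O4 at 1.44 Å at the product end. GFN2-xTB provided charges and Wiberg bond orders. The saddle point shows a bond order of 1.70 for C9-C1 in the transition structure, a bond order of 2.11 for C7-N8 and a bond order of 1.35 for N8-O4. The two new bonds there come in with a bond order of 0.26 for C1-C7 and a bond order of 0.17 for C9-O4. On charge, the substrate has given up electron density at the transition state, and the cyclohexyl nitrile oxide has taken up electron density at the transition state.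

Now the distances. The computed saddle point has C1-C7 at 2.16 Å. The guess of 2.24 Å for C1-C7 proved 0.08 Å too long. Its other new bond stands with a C9-O4 separation of 2.33 Å at the saddle. The guess of 2.38 Å for C9-O4 came out 0.05 Å too long.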